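The ring in which the bonds change has five atoms, and the reaction as drawn names them: `COc1ccc([N-:6][N+:8]#[C:7]C)cc1.C[N:3]=[CH2:5]>>COc1ccc([N:6]2[N:8]=[C:7](C)[N:3](C)[CH2:5]2)cc1`. As drawn, from left to right, this step is a 1,3-dipolar cycloaddition of a nitrile imine to an imine. Partner A is `C[C:7]#[N+:8][N-:6]c1ccc(OC)cc1`, which bears N6, C7 and N8, and partner B is `[CH2:5]=[N:3]C`, which bears N3 and C5.

In partner A, N6 carries the aromatic ring with its para methoxy group, N8 stands between N6 and C7, and C7 carries a methyl group. In partner B, N3 carries a methyl group and C5 is a methylene end. Two bonds form, C7-N3 and N6-C5, and they close the ring. N3-C5 drops to a single bond, and the triple bond C7-N8 of the drawing is a double bond in the product. The structures leave several matters open. How long are the two new bonds at the transition state, how far has each come, and does the path pass through an intermediate between them?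

At the saddle point the optimised structure has 2.12 Å for C7-N3 and 2.55 Å for N6-C5 at the transition state. The product end of the path has a C7-N3 distance of 1.40 Å at the product end of the path and an N6-C5 distance of 1.45 Å. By bond order is meant the Wiberg bond order in the IAO basis, by charge the IAO charge, at B3LYP-D3(BJ)/def2-SVP. In those terms, C7-N3 stands at 24% of its change in bond order at the transition state, and N6-C5 stands at 15% of its change in bond order. The two forming bonds have made 19% of their change in bond order on average, and this is an early transition state. Among the bonds of the two partners, the same structure shows a bond order of 2.08 for C7-N8 at the transition state, a bond order of 1.78 for N3-C5 and a bond order of 1.35 for N8-N6. As for the sequence, along the path N6-C5 lags behind C7-N3, and the path runs in two stages through a single transition state, with no minimum between them. The motion across the saddle point bears on the same bonds: the structure has a single imaginary frequency of 285i cm-1, and C7-N3 makes up 90% of the stretching of the two forming bonds in the imaginary mode.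

Which partner gives electrons? Partner B has given up 0.03 e of charge at the transition state, and partner A has taken up 0.03 e of charge at the transition state.

Now the energies: unless the sentence names something else, read every energy as electronic energy at ωB97M-V/def2-TZVP on geometries from B3LYP-D3(BJ)/def2-SVP in the gas phase and every barrier as measured from the separated molecules. What does it cost to bend each partner into this shape? The electronic distortion energy of partner B at B3LYP-D3(BJ)/def2-SVP in the gas phase, 1.0 kcal/mol, is smaller than that of partner A, 10.3 kcal/mol. Against this stands an electronic interaction energy of -11.9 kcal/mol between the two distorted partners at the transition state at B3LYP-D3(BJ)/def2-SVP in the gas phase. How high is the saddle point? The calculation gives a barrier of 2.7 kcal/mol at ωB97M-V/def2-TZVP//B3LYP-D3(BJ)/def2-SVP in the gas phase, in electronic energy, above the separated molecules. Where does the step end? Its two sides are separated by a -65.8 kcal/mol reaction energy at ωB97M-V/def2-TZVP//B3LYP-D3(BJ)/def2-SVP in the gas phase, in electronic energy, between the separate, relaxed molecules of the two sides.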